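`CC(=O)[C:3]#[N+:5][O-:8].FC(F)(F)C(F)(F)[CH:2]=[CH2:6]`

Five atoms carry the whole change at the saddle point: C3, N5 and O8 of one molecule, C2 and C6 of the other, joined into a ring of five reacting atoms. The three-atom partner is `CC(=O)[C:3]#[N+:5][O-:8]`, a linear unit in which C3 bears an acetyl group, N5 is drawn with a positive formal charge and O8 with a negative one. The two-atom partner is `FC(F)(F)C(F)(F)[CH:2]=[CH2:6]`, an alkene whose inner carbon C2 bears a pentafluoroethyl group and whose outer carbon C6 is a methylene end. Two bonds form: C3-C2 forms between the two carbon atoms that bear the substituents, and O8-C6 forms between the oxygen end and the methylene end. In the drawn structures C3-N5 drops to a double bond, and C2-C6 drops to a single bond. The product `CC(=O)[C:3]1=[N:5][O:8][CH2:6][C@@H:2]1C(F)(F)C(F)(F)F` holds the five atoms in a ring as drawn, with the acetyl group and the pentafluoroethyl group on neighbouring ring carbons and C2 as a stereocentre.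

The saddle point and the minima on both sides were optimised at B3LYP-D3(BJ)/def2-SVP in the gas phase; every other level named below is a single point on those geometries. How high is the barrier at the level of the geometries, and what does each of the other levels make of the same set of structures? As a convention, energies are given in electronic energy at B3LYP-D3(BJ)/def2-SVP in the gas phase, unless something else is named, and a barrier is counted from the separated molecules.

For the approach of the two molecules the optimisation level yields a barrier in electronic energy above the separated molecules at B3LYP-D3(BJ)/def2-SVP in the gas phase that comes to 5.2 kcal/mol. The same method stripped of its dispersion term leads to a barrier in electronic energy above the separated molecules at B3LYP/def2-SVP//B3LYP-D3(BJ)/def2-SVP in the gas phase that comes to 12.2 kcal/mol. With the triple-zeta basis set the result is a barrier in electronic energy above the separated molecules at B3LYP-D3(BJ)/def2-TZVP//B3LYP-D3(BJ)/def2-SVP in the gas phase that comes to 9.2 kcal/mol. Next in the list of levels stands a barrier in electronic energy above the separated molecules at PBE0-D3(BJ)/def2-SVP//B3LYP-D3(BJ)/def2-SVP in the gas phase that comes to 5.4 kcal/mol. A further single point returns a barrier in electronic energy above the separated molecules at M06-2X/6-31G(d)//B3LYP-D3(BJ)/def2-SVP in the gas phase that comes to 8.0 kcal/mol. The remaining level has a barrier in electronic energy above the separated molecules at ωB97X-D/6-311+G(d,p)//B3LYP-D3(BJ)/def2-SVP in the gas phase that comes to 10.9 kcal/mol.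

What does ring closure release? The energy balance of the step at the level of the geometries is a reaction energy in electronic energy between the separate, relaxed molecules of the two sides at B3LYP-D3(BJ)/def2-SVP in the gas phase that comes to -46.4 kcal/mol. The other levels, in the same order, begin with a reaction energy in electronic energy between the separate, relaxed molecules of the two sides at B3LYP/def2-SVP//B3LYP-D3(BJ)/def2-SVP in the gas phase that comes to -38.9 kcal/mol. Then comes a reaction energy in electronic energy between the separate, relaxed molecules of the two sides at B3LYP-D3(BJ)/def2-TZVP//B3LYP-D3(BJ)/def2-SVP in the gas phase that comes to -39.6 kcal/mol. After it stands a reaction energy in electronic energy between the separate, relaxed molecules of the two sides at PBE0-D3(BJ)/def2-SVP//B3LYP-D3(BJ)/def2-SVP in the gas phase that comes to -53.0 kcal/mol. The last two entries are a reaction energy in electronic energy between the separate, relaxed molecules of the two sides at M06-2X/6-31G(d)//B3LYP-D3(BJ)/def2-SVP in the gas phase that comes to -57.2 kcal/mol and a reaction energy in electronic energy between the separate, relaxed molecules of the two sides at ωB97X-D/6-311+G(d,p)//B3LYP-D3(BJ)/def2-SVP in the gas phase that comes to -48.3 kcal/mol.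

How does each barrier stand against that of the optimisation level? As for the dispersion term, at B3LYP-D3(BJ)/def2-SVP, in electronic energy, the D3(BJ) dispersion term lowers the barrier, counted from the separated molecules, by 7.0 kcal/mol. For the basis set, going from B3LYP-D3(BJ)/def2-SVP to B3LYP-D3(BJ)/def2-TZVP//B3LYP-D3(BJ)/def2-SVP, in electronic energy in the gas phase, raises the barrier, counted from the separated molecules, by 4.1 kcal/mol. Going from B3LYP-D3(BJ)/def2-SVP to PBE0-D3(BJ)/def2-SVP//B3LYP-D3(BJ)/def2-SVP, in electronic energy in the gas phase, moves the barrier, counted from the separated molecules, by 0.2 kcal/mol, which counts as about the same. Going from B3LYP-D3(BJ)/def2-SVP to M06-2X/6-31G(d)//B3LYP-D3(BJ)/def2-SVP, in electronic energy in the gas phase, raises the barrier, counted from the separated molecules, by 2.8 kcal/mol. Finally, going from B3LYP-D3(BJ)/def2-SVP to ωB97X-D/6-311+G(d,p)//B3LYP-D3(BJ)/def2-SVP, in electronic energy in the gas phase, raises the barrier, counted from the separated molecules, by 5.8 kcal/mol.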